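A: Start with `C/[CH:2]=[C:8](O)\[CH:7]=[CH:3]/N`. C2 carries a methyl group and a hydrogen, C8 carries the hydroxyl group, C7 carries a hydrogen alone, and C3 carries the amino group. C2 and C3 are the two ends of a chain of four carbons with two double bonds.

B: And the product?

A: It is `C[C@H:2]1[C@H:3](N)[CH:7]=[C:8]1O`. The chain ends are joined, so a ring of four carbons closes. C3-C2 forms. C8-C2 drops to a single bond, C8-C7 rises to a double bond, and C7-C3 drops to a single bond. The methyl group and the amino group end up on neighbouring ring carbons, and the hydroxyl group stays on C8, now at the ring's double bond.

B: So all four reacting atoms take part at once. What shape does the saddle point have?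

A: At the saddle point the reacting atoms form a ring of four atoms: C2, C8, C7 and C3.

B: Where were the geometries found?

A: The saddle point and the minima on both sides were optimised at B3LYP-D3(BJ)/def2-SVP; every other level is a single point on those geometries.

B: Then my questions are these. How high is the barrier at each level? What does the closed ring cost against the open chain? How much does the barrier move when the level changes?

A: The convention comes before any number: energies are given in electronic energy at B3LYP-D3(BJ)/def2-SVP in the gas phase, unless something else is named, and a barrier is counted from the minimum at the reactant end of the path.

B: The barriers, then.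

A: The calculation gives them side by side: on the geometries optimised at B3LYP-D3(BJ)/def2-SVP, the saddle point's and those of the minima on both sides, the barrier in electronic energy above the minimum at the reactant end of the path in the gas phase comes to 51.1 kcal/mol at B3LYP-D3(BJ)/def2-SVP, 51.3 kcal/mol at B3LYP/def2-SVP, 55.7 kcal/mol at M06-2X/def2-TZVP and 53.8 kcal/mol at ωB97M-V/def2-TZVP.

B: Now the reaction energies, in the same order.

A: At the geometry's own level the calculation gives a reaction energy in electronic energy between the minima at the two ends of the path at B3LYP-D3(BJ)/def2-SVP in the gas phase that comes to 14.4 kcal/mol. With the dispersion term left out it gives a reaction energy in electronic energy between the minima at the two ends of the path at B3LYP/def2-SVP//B3LYP-D3(BJ)/def2-SVP in the gas phase that comes to 13.9 kcal/mol. Next comes a reaction energy in electronic energy between the minima at the two ends of the path at M06-2X/def2-TZVP//B3LYP-D3(BJ)/def2-SVP in the gas phase that comes to 12.7 kcal/mol. The fourth value is a reaction energy in electronic energy between the minima at the two ends of the path at ωB97M-V/def2-TZVP//B3LYP-D3(BJ)/def2-SVP in the gas phase that comes to 10.5 kcal/mol.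

B: And the shifts of the barrier against the geometry's own level? What does the dispersion term do by itself?

A: According to the calculation, at B3LYP-D3(BJ)/def2-SVP, in electronic energy, the D3(BJ) dispersion term moves the barrier, counted from the minimum at the reactant end of the path, by 0.2 kcal/mol, which counts as about the same.

B: And the two single-point levels?

A: For the one, the calculation finds that going from B3LYP-D3(BJ)/def2-SVP to M06-2X/def2-TZVP//B3LYP-D3(BJ)/def2-SVP, in electronic energy in the gas phase, raises the barrier, counted from the minimum at the reactant end of the path, by 4.5 kcal/mol. For the other, it finds that going from B3LYP-D3(BJ)/def2-SVP to ωB97M-V/def2-TZVP//B3LYP-D3(BJ)/def2-SVP, in electronic energy in the gas phase, raises the barrier, counted from the minimum at the reactant end of the path, by 2.7 kcal/mol.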